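In `COC(=O)[CH2:5][CH2:6][Se@@:9](C)=[O:1]` the selenium atom Se9 carries a methyl group, the oxygen O1 and the methylene carbon C6. C6 is bonded to C5, and C5 sits next to the carbonyl carbon of a methyl ester; H5 is a hydrogen on C5. The reacting atoms are therefore flanked by an ester group on one end and a methyl group on the other.

The products are `C=CC(=O)OC` and `C[Se]O`, and the whole step is written `COC(=O)[CH2:5][CH2:6][Se@@:9](C)=[O:1]>>COC(=O)[CH:5]=[CH2:6].C[Se:9][OH:1]`. Reading the two sides against each other gives the bond changes. H5-O1 forms. H5-C5 breaks. C6-Se9 breaks. C5-C6 rises to a double bond, and Se9-O1 drops to a single bond. The chain O1, Se9, C6, C5, H5 contains every atom involved, and at the saddle point these reacting atoms form a ring of five; the ester carbonyl group there is s-trans to the forming C5-C6 double bond. The saddle point and the minima on both sides were optimised at B3LYP-D3(BJ)/def2-SVP in the gas phase, and every other level treated below is a single point on those geometries.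

Two questions remain open once the structures have been read. How high does the saddle point lie above the selenoxide? And how much does that number move when the functional or the basis set is exchanged while the geometries are kept? A convention is needed for what follows: energies are given in electronic energy at B3LYP-D3(BJ)/def2-SVP in the gas phase, unless something else is named, and a barrier is counted from the reactant at its lowest located minimum.

For the geometry's own level the calculation gives a 14.9 kcal/mol barrier in electronic energy above the reactant at its lowest located minimum at B3LYP-D3(BJ)/def2-SVP in the gas phase. Keeping the functional and changing the basis set, the calculation gives a 17.0 kcal/mol barrier in electronic energy above the reactant at its lowest located minimum at B3LYP-D3(BJ)/def2-TZVP//B3LYP-D3(BJ)/def2-SVP in the gas phase. With the second functional the result is a 15.1 kcal/mol barrier in electronic energy above the reactant at its lowest located minimum at PBE0-D3(BJ)/def2-SVP//B3LYP-D3(BJ)/def2-SVP in the gas phase. The same functional with the other basis set yields a 17.1 kcal/mol barrier in electronic energy above the reactant at its lowest located minimum at PBE0-D3(BJ)/def2-TZVP//B3LYP-D3(BJ)/def2-SVP in the gas phase. The third functional was applied with one basis set only, and there the calculation gives an 18.5 kcal/mol barrier in electronic energy above the reactant at its lowest located minimum at ωB97X-D/def2-SVP//B3LYP-D3(BJ)/def2-SVP in the gas phase.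

What of the balance between the two sides of the step? The calculation finds a reaction energy of 3.0 kcal/mol in electronic energy between the separate, relaxed molecules of the two sides at B3LYP-D3(BJ)/def2-SVP in the gas phase, and then a reaction energy of 2.9 kcal/mol in electronic energy between the separate, relaxed molecules of the two sides at B3LYP-D3(BJ)/def2-TZVP//B3LYP-D3(BJ)/def2-SVP in the gas phase. The second functional gives a reaction energy of 7.1 kcal/mol in electronic energy between the separate, relaxed molecules of the two sides at PBE0-D3(BJ)/def2-SVP//B3LYP-D3(BJ)/def2-SVP in the gas phase, followed by a reaction energy of 8.0 kcal/mol in electronic energy between the separate, relaxed molecules of the two sides at PBE0-D3(BJ)/def2-TZVP//B3LYP-D3(BJ)/def2-SVP in the gas phase. The third functional gives a reaction energy of 2.8 kcal/mol in electronic energy between the separate, relaxed molecules of the two sides at ωB97X-D/def2-SVP//B3LYP-D3(BJ)/def2-SVP in the gas phase.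

The shifts of the barrier against the geometry's own level can now be set out in the same order of levels. According to the calculation, going from B3LYP-D3(BJ)/def2-SVP to B3LYP-D3(BJ)/def2-TZVP//B3LYP-D3(BJ)/def2-SVP, in electronic energy in the gas phase, raises the barrier, counted from the reactant at its lowest located minimum, by 2.1 kcal/mol. For the second functional, going from B3LYP-D3(BJ)/def2-SVP to PBE0-D3(BJ)/def2-SVP//B3LYP-D3(BJ)/def2-SVP, in electronic energy in the gas phase, moves the barrier, counted from the reactant at its lowest located minimum, by 0.2 kcal/mol, which counts as about the same. Next, going from B3LYP-D3(BJ)/def2-SVP to PBE0-D3(BJ)/def2-TZVP//B3LYP-D3(BJ)/def2-SVP, in electronic energy in the gas phase, raises the barrier, counted from the reactant at its lowest located minimum, by 2.2 kcal/mol. Finally, going from B3LYP-D3(BJ)/def2-SVP to ωB97X-D/def2-SVP//B3LYP-D3(BJ)/def2-SVP, in electronic energy in the gas phase, raises the barrier, counted from the reactant at its lowest located minimum, by 3.6 kcal/mol.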